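How does the barrier of this cycloaddition respond when the group on the alkyne is hydroxymethyl in one member and chloro in the other?

Look at the drawing before any number. The hydroxymethyl member runs as `O=c1o[c:5](-c2ccccc2)[cH:7][cH:4][cH:1]1.OC[C:6]#[CH:8]>>O=C1O[C@:5]2(c3ccccc3)[CH:7]=[CH:4][C@H:1]1[CH:8]=[C:6]2CO`. The ring molecule, `O=c1[cH:1][cH:4][cH:7][c:5](-c2ccccc2)o1`, is the same in both members. It is a six-membered lactone ring with a phenyl group on C5, the carbon next to the ring oxygen, and a hydrogen on C1, the carbon next to the carbonyl carbon. The alkyne is `[CH:8]#[C:6]CO` in one member and `[CH:8]#[C:6]Cl` in the other. Its terminal carbon, C8, carries a hydrogen, and its internal carbon, C6, carries the group that varies. The two bonds that form are C1-C8 and C5-C6. The change therefore sits directly on an atom that gains a bond, and that atom meets the carbon with the phenyl group.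

From these structures the forecaster reasoned that chlorine on the triple bond would pull on the alkyne by induction. It thought the triple bond would be polarized and the alkyne would be a better electron acceptor. The hydroxymethyl group was thought to be only weakly donating. The forecaster argued that this group would take up more room than chlorine when C6 came up to the phenyl-bearing C5. The forecaster concluded that the chloro member would have the lower barrier, and it guessed a size for the gap.

Barriers are counted from the separated molecules; unless something else is named they are given in electronic energy, in the gas phase, at ωB97M-V/def2-TZVP//B3LYP-D3(BJ)/def2-SVP. The blind forecast that the chloro member would have the lower barrier does not hold: the barrier in electronic energy above the separated molecules at ωB97M-V/def2-TZVP//B3LYP-D3(BJ)/def2-SVP in the gas phase for the chloro member, 23.4 kcal/mol, is higher than that for the hydroxymethyl member, 22.0 kcal/mol. As for the size of the gap, the blind forecast of 2.0 kcal/mol for the gap by which the chloro member would lie below the other, both barriers taken in electronic energy above the separated molecules at ωB97M-V/def2-TZVP//B3LYP-D3(BJ)/def2-SVP in the gas phase, came out 3.4 kcal/mol too large. Put as one difference between the members, the barrier in electronic energy above the separated molecules at ωB97M-V/def2-TZVP//B3LYP-D3(BJ)/def2-SVP in the gas phase of the hydroxymethyl member lies 1.4 kcal/mol below that of the chloro member.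

Now look at each transition state, one member beside the other. The charges are IAO charges and the bond orders are of Wiberg's kind, in the IAO basis, at B3LYP-D3(BJ)/def2-SVP. For the position along the path, the transition state is early in both members. The varied group stands on C6, and C6 is one end of C5-C6. That is the bond to ask about, and then C1-C8, at the other alkyne carbon. The two members are about the same in the share of its change in bond order that C1-C8 has made, the share of its change in bond order that C5-C6 has made, the charge on C1, the charge on C5 and the charge on C8, all at the transition state.

That leaves the atom that carries the varied group. On C6, the charge on C6 at the transition state of the hydroxymethyl member, -0.06 e, is more positive than that at the transition state of the chloro member, -0.14 e.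

Next, see where the step ends. The products are `O=C1O[C@:5]2(c3ccccc3)[CH:7]=[CH:4][C@H:1]1[CH:8]=[C:6]2CO` and `O=C1O[C@@:5]2(c3ccccc3)[CH:7]=[CH:4][C@@H:1]1[CH:8]=[C:6]2Cl`, and in each of them C4-C7 and C8-C6 are drawn as double bonds. For the step as a whole, the reaction energy in electronic energy between the separate, relaxed molecules of the two sides at ωB97M-V/def2-TZVP//B3LYP-D3(BJ)/def2-SVP in the gas phase for the hydroxymethyl member, -37.6 kcal/mol, is higher than that for the chloro member, -41.5 kcal/mol.

One more pair of barriers remains for you to set beside the first: the barrier in electronic energy above the separated molecules at B3LYP-D3(BJ)/def2-SVP in the gas phase for the chloro member, 18.6 kcal/mol, and that for the hydroxymethyl member, 17.9 kcal/mol, are about the same.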